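The question: for the step `C/[C:8](CC#N)=[S+:1]\[O-:6].c1coc([C:2]#[CH:7])n1>>C[C@:8]1(CC#N)[S:1][O:6][CH:7]=[C:2]1c1ncco1`, how far along its path does the saddle point lie, and where does that stand among steps of its kind?

Two bonds have to be made: C8-C2 and O6-C7. Of the bonds already present, C8-S1 drops to a single bond and C2-C7 drops to a double bond, while S1-O6 is drawn as a single bond on both sides. All three of these atom pairs stay joined in the product. As drawn, from left to right, this step is a 1,3-dipolar cycloaddition of a sulfine (a thiocarbonyl oxide) to an alkyne.

The sulfine `C/[C:8](CC#N)=[S+:1]\[O-:6]` carries its reacting atoms in a chain of three: C8 is double-bonded to S1, and S1 is singly bonded to O6. The formal charges sit on this chain, plus on S1 and minus on O6. C8 and O6 are the two ends of the chain, and these are the atoms that take up new bonds. C8 bears two groups: a methyl group and a cyanomethyl group, whose methylene carbon stands directly on C8 and carries the cyano group. S1 and O6 bear nothing beyond the atoms of the chain.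

The alkyne `[CH:7]#[C:2]c1ncco1` has a terminal triple bond. C7 is its end carbon and bears one hydrogen. C2 is the inner carbon and bears an oxazole ring, joined through the ring carbon that lies between the ring oxygen and the ring nitrogen. The new bonds pair the atoms as drawn: C8 goes to C2, the carbon that holds the oxazole ring, and O6 goes to C7, the carbon that holds the hydrogen.

The product `C[C@:8]1(CC#N)[S:1][O:6][CH:7]=[C:2]1c1ncco1` contains a new ring of five atoms: C8, S1, O6, C7 and C2 in that order round it. The formal charges are gone. C2-C7 is the double bond of this ring, C7 keeps its hydrogen and C2 its oxazole ring. C8 is now a ring carbon with four different neighbours, the methyl group, the cyanomethyl group, S1 and C2, and it is drawn with a defined configuration. C8, S1, O6, C7 and C2 are the reacting atoms, and at the saddle point they form a ring of five atoms.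

Counted from the complex of the two partners, the energies are electronic, at B3LYP-D3(BJ)/def2-SVP in the gas phase; how far a bond has come is measured by the share made of its change in Wiberg bond order from end to end of the path. The barrier comes to 19.2 kcal/mol, the reaction energy to -58.7 kcal/mol. The saddle point has C8-C2 at 2.43 Å (bond order 0.26) and O6-C7 at 1.97 Å (bond order 0.39). The 405 steps of its class, computed alike, have a median of 30% for how far the two forming bonds have come at the saddle point, and eight of ten lie between 28% and 31%; here it is 30% on the mean: this step lies at that median. These steps split at their median reaction energy, -57.5 kcal/mol: the more downhill half has its saddle points at a median of 29%, the other half at 30%: within a point of each other: in this class the two halves do not part; this step is of the more downhill half. Three classes, computed alike and ordered by their median reaction energies, each with that median and, behind it, the median of how far the bonds have come at its saddle points: this step's own class, 405 steps: -57.5 kcal/mol, 30%; 37 steps of the kind a transfer of two hydrogens from formic acid to an imine, drawn as one step: -17.3 kcal/mol, 50%; 71 steps of the kind a 1,3-dipolar cycloaddition of nitrous oxide to an alkene: +0.9 kcal/mol, 42%. On a next step of this step's class allow for 2 points to either side of the class's median: eight of ten or more of its steps lie within that. The def2-SVP basis is too small for the bonds of oxidised sulfur. On the same geometries the more reliable ωB97M-V/def2-TZVP gives this step a barrier of 26.9 kcal/mol and a reaction energy of -50.5 kcal/mol. At ωB97M-V/def2-TZVP the median reaction energy for this step's class would be about -50 kcal/mol in place of -57.5 kcal/mol. At ωB97M-V/def2-TZVP the median reaction energy for the 1,3-dipolar cycloaddition of nitrous oxide to an alkene would be about -5 kcal/mol in place of +0.9 kcal/mol, so over half of the steps counted for it are downhill, not uphill.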